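I read the drawing first, as with any scheme. At the reactant end of the path there is a single molecule, built on a five-membered ring with a thiophene ring attached to it, and the thiophene ring carries a fluorine. The step as drawn is `O=[c:8]1[o:1][c:7](-c2ccc(F)s2)[n:2][s:5]1>>O=[C:8]=[O:1].Fc1ccc([C:7]#[N+:2][S-:5])s1`. The step drawn here, read from left to right, is a loss of carbon dioxide from a 1,3,4-oxathiazol-2-one to a nitrile sulfide.

Now the atoms. Going round the five-membered ring they run C8, O1, C7, N2, S5 and back to C8. C8 carries the carbonyl oxygen, which has no label, and it is bonded to both O1 and S5. C7 sits between O1 and N2 and carries the thiophene ring. On the right of the arrow there are two separate molecules. One is carbon dioxide, made of C8, O1 and the carbonyl oxygen. The other is a chain with the thiophene ring on C7, then N2, then S5, with a formal plus charge on N2 and a formal minus charge on S5.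

Getting from left to right takes two broken bonds, C7-O1 and S5-C8. Both lie in the ring, and between them they cut it into the two fragments. C8-O1 stays in place and gains double-bond character, and C7-N2 is drawn as a triple bond on the right. What the drawing leaves open is how much energy the cut costs and how the two breaks are timed.

Two conventions are needed for the numbers. What follows is electronic energy at B3LYP-D3(BJ)/def2-SVP in the gas phase wherever nothing else is named, with each barrier counted from the minimum at the reactant end of the path. The bond orders are of Wiberg's kind, in the IAO basis.

The two bonds to watch are C7-O1 and S5-C8. 1% into the stretch of the path in which the bonds change, the electronic energy at B3LYP-D3(BJ)/def2-SVP in the gas phase stands at 6.4 kcal/mol above the minimum at the reactant end of the path; C7-O1 is 1.44 Å long (bond order 0.96), S5-C8 is 1.84 Å long (0.98).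

Where does the transition state lie? The transition state comes at 49% of the stretch of the path in which the bonds change.

How high is it? The calculation puts the climb to it at a 34.6 kcal/mol barrier in electronic energy above the minimum at the reactant end of the path at B3LYP-D3(BJ)/def2-SVP in the gas phase. Beside that stands a 42.8 kcal/mol barrier in electronic energy above the minimum at the reactant end of the path at ωB97M-V/def2-TZVP//B3LYP-D3(BJ)/def2-SVP in the gas phase.

And how far have the bond changes come at that point? Judged by how far the bond changes have come at the transition state, 62% on average (under 40% early, over 60% late), the transition state is late; the per cent of the stretch says where it lies on the way, which is another measure.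

Do C7-O1 and S5-C8 change together, or one after the other? Along the path S5-C8 lags behind C7-O1. Each bond has its own midpoint on the path. C7-O1 reaches half of its change at 33% of the stretch of the path in which the bonds change, and S5-C8 reaches half of its change at 49% of that stretch.

Which of the two stands further along at the top? At the transition state, C7-O1 is further along than S5-C8. The path runs in one stage.

Look once more at C7-O1 and S5-C8. 97% into the stretch of the path in which the bonds change, the electronic energy at B3LYP-D3(BJ)/def2-SVP in the gas phase stands at 20.2 kcal/mol above the minimum at the reactant end of the path; C7-O1 is 2.46 Å long (bond order 0.02), S5-C8 is 2.69 Å long (0.11). At 97% of that stretch the path is not yet at its end: the energy there lies 12.0 kcal/mol above the minimum at the product end of the path. For the step as a whole, the calculation gives an 8.2 kcal/mol reaction energy in electronic energy between the minima at the two ends of the path at B3LYP-D3(BJ)/def2-SVP in the gas phase. This step's reaction energy is better taken from ωB97M-V/def2-TZVP, which on the same geometries gives +18.4 kcal/mol.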